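`CC(C)/[CH:4]=[S+:5]/[O-:3].Fc1ccc([C:8]#[CH:9])cc1`

What does the group on C8 do to the barrier of this ring closure, when everything else stays the same across twelve members? We put the 4-fluorophenyl member on the board as our drawing: `CC(C)/[CH:4]=[S+:5]/[O-:3].Fc1ccc([C:8]#[CH:9])cc1>>CC(C)[C@@H:4]1[S:5][O:3][CH:9]=[C:8]1c1ccc(F)cc1`. One partner is common to all twelve, `CC(C)/[CH:4]=[S+:5]/[O-:3]`, with C4 doubly bonded to S5, a formal positive charge on S5 and a formal negative charge on O3. The other partner is a terminal alkyne, here `[CH:9]#[C:8]c1ccc(F)cc1`. Its C8 bears the varied group and its C9 keeps a hydrogen. Two bonds form, C4-C8 and O3-C9, and the reacting atoms C4, S5, O3, C9 and C8 make a ring of five atoms at the transition state. C4-S5 drops to a single bond, and C8-C9, a triple bond in the alkyne, stands as the double bond of the ring in the product.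

The varied group is bonded directly to C8, the carbon that meets C4. Its neighbour C9 is the carbon that meets O3. How do the members sort as drawn? Eleven attach a six-membered ring to C8 through a ring carbon, while the tert-butyl member, `C#CC(C)(C)C`, attaches a saturated carbon with three methyl groups. Two of the rings contain nitrogen: in the 2-pyridyl member it is bonded to the attachment carbon, and in the 4-pyridyl member it stands opposite that carbon. The 4-fluorophenyl, 4-chlorophenyl and 4-bromophenyl members hold a halogen in that opposite position. The 3-fluorophenyl, 3-chlorophenyl and 3-cyanophenyl members hold their group two bonds from the attachment carbon, and the 3,5-difluorophenyl member has two fluorines placed that way. The 2-fluorophenyl member has its fluorine on the neighbouring ring carbon, and the pentafluorophenyl member, `C#Cc1c(F)c(F)c(F)c(F)c1F`, has fluorine on all five free ring positions.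

How high is the climb for each? One convention covers the heights: energies are given in electronic energy at ωB97M-V/def2-TZVP//B3LYP-D3(BJ)/def2-SVP in the gas phase, unless something else is named, and a barrier is counted from the separated molecules. Setting a single fluorine beside five, the barrier in electronic energy above the separated molecules at ωB97M-V/def2-TZVP//B3LYP-D3(BJ)/def2-SVP in the gas phase for the 4-fluorophenyl member, 21.7 kcal/mol, is higher than that for the pentafluorophenyl member, 19.7 kcal/mol. Now two rings with a nitrogen or a fluorine next to the attachment carbon: the barrier in electronic energy above the separated molecules at ωB97M-V/def2-TZVP//B3LYP-D3(BJ)/def2-SVP in the gas phase for the 2-pyridyl member, 19.4 kcal/mol, is lower than that for the 2-fluorophenyl member, 20.7 kcal/mol. Next we pair a bromine opposite the attachment carbon with two fluorines on the sides of the ring: the barrier in electronic energy above the separated molecules at ωB97M-V/def2-TZVP//B3LYP-D3(BJ)/def2-SVP in the gas phase for the 4-bromophenyl member, 21.1 kcal/mol, and that for the 3,5-difluorophenyl member, 20.3 kcal/mol, are about the same. Two different groups in one ring position come next: the barrier in electronic energy above the separated molecules at ωB97M-V/def2-TZVP//B3LYP-D3(BJ)/def2-SVP in the gas phase for the 3-fluorophenyl member, 20.7 kcal/mol, and that for the 3-cyanophenyl member, 20.7 kcal/mol, are about the same. The chlorine opposite the attachment carbon brings a barrier of 21.2 kcal/mol in electronic energy above the separated molecules at ωB97M-V/def2-TZVP//B3LYP-D3(BJ)/def2-SVP in the gas phase for the 4-chlorophenyl member. Now the one member with a saturated carbon on C8: the highest barrier in electronic energy above the separated molecules at ωB97M-V/def2-TZVP//B3LYP-D3(BJ)/def2-SVP in the gas phase in the series is 25.9 kcal/mol, for the tert-butyl member. The final pair sets the remaining chlorine ring beside the remaining nitrogen ring: the barrier in electronic energy above the separated molecules at ωB97M-V/def2-TZVP//B3LYP-D3(BJ)/def2-SVP in the gas phase for the 3-chlorophenyl member, 20.7 kcal/mol, and that for the 4-pyridyl member, 19.9 kcal/mol, are about the same.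

What else changes from member to member? We turn to the saddle points, with one convention in hand: the bond orders are of Wiberg's kind, in the IAO basis and the charges are IAO charges, at B3LYP-D3(BJ)/def2-SVP. Where do they stand along the path? The transition state is early in all twelve members. For the O3-C9 contact, the optimised structures carry O3-C9 at 1.96 Å at the transition state of the 4-fluorophenyl member, O3-C9 at 1.93 Å at the transition state of the pentafluorophenyl member and O3-C9 at 1.97 Å at the transition state of the 2-pyridyl member. Then come O3-C9 at 1.94 Å at the transition state of the 2-fluorophenyl member, O3-C9 at 1.95 Å at the transition state of the 4-bromophenyl member and O3-C9 at 1.93 Å at the transition state of the 3,5-difluorophenyl member. The next three are O3-C9 at 1.95 Å at the transition state of the 3-fluorophenyl member, O3-C9 at 1.93 Å at the transition state of the 3-cyanophenyl member and O3-C9 at 1.95 Å at the transition state of the 4-chlorophenyl member. Two rings remain, with O3-C9 at 1.95 Å at the transition state of the 3-chlorophenyl member and O3-C9 at 1.92 Å at the transition state of the 4-pyridyl member. The tert-butyl member has 2.39 Å for C4-C8 and 2.02 Å for O3-C9 at the transition state of the tert-butyl member, and O3-C9 and C4-C8 are about equally far along at the transition state of the tert-butyl member. Does the O3-C9 distance at the transition state go along with the barrier? Among the twelve members, in twelve of the thirteen pairs that differ in both, the lower barrier in electronic energy above the separated molecules at ωB97M-V/def2-TZVP//B3LYP-D3(BJ)/def2-SVP in the gas phase goes with the shorter O3-C9 distance at the transition state, in the other one with the longer; in twelve further pairs the barrier differs though that distance does not.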